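Three bonds are at stake in `C[N+:4](C)(C)[N-:2][C:3](=[O:6])[C:5]1(C=O)CC1>>C[N:4](C)C.O=C[C:5]1([N:2]=[C:3]=[O:6])CC1`: C5-N2 has to form, while C5-C3 and N2-N4 have to break.

The step drawn here, read from left to right, is a Curtius-type rearrangement of an N-acyl aminimide, the carbon group passing from the acyl carbon to nitrogen as the tertiary amine leaves.

The drawing of the left side can be read atom by atom. N4 bears three methyl groups and a formal positive charge. N2 bears a formal negative charge and links N4 to the acyl carbon C3. C3 is double-bonded to O6 and single-bonded to C5. The reactant also holds a three-membered ring with a formyl group on it, and C5 is the ring carbon that carries this group.

Two molecules stand on the right side, `C[N:4](C)C` and `[O:6]=[C:3]=[N:2][C:5]1(C=O)CC1`. The first is the tertiary amine, with N4 in it. In the second, C5 holds N2, and C3 is a carbon with two double bonds, one to N2 and one to O6. In the same step, then, C3-N2 rises to a double bond, and C3-O6 is drawn double on both sides.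

In the calculation on this step, what follows is electronic energy at B3LYP-D3(BJ)/def2-SVP in the gas phase, with each barrier counted from the minimum at the reactant end of the path, wherever nothing else is named. Bond orders are Wiberg bond orders in the IAO basis and charges are IAO charges.

N2-N4 and C5-N2 share the atom N2. How long are these two bonds and C5-C3 on the climb? 25% of the way along the stretch of the path in which the bonds change, the electronic energy at B3LYP-D3(BJ)/def2-SVP in the gas phase lies 28.2 kcal/mol above the minimum at the reactant end of the path; C5-N2 measures 2.16 Å (bond order 0.11), C5-C3 measures 1.59 Å (0.81), N2-N4 measures 1.93 Å (0.60).

How high does the transition state stand? In the calculation it carries a barrier that comes to 37.8 kcal/mol above the minimum at the reactant end of the path, in electronic energy at B3LYP-D3(BJ)/def2-SVP in the gas phase. Beside it stands a barrier that comes to 41.3 kcal/mol above the minimum at the reactant end of the path, in electronic energy at ωB97M-V/def2-TZVP//B3LYP-D3(BJ)/def2-SVP in the gas phase.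

Where does the transition state lie on the way? 48% of the stretch of the path in which the bonds change lies before the transition state.

How far have the three bonds come in their own change at that saddle point? At the transition state the three forming and breaking bonds stand, on average, at 52% of their change in bond order; under 40% counts as early and over 60% as late, so it is central; the per cent of the stretch measures something else, the place on the way.

Do the three bonds change together, or one after the other? Along the path C5-N2 lags behind N2-N4, and along the path C5-C3 lags behind N2-N4.

At what place on the way does each bond reach the midpoint of its change? N2-N4 has made half of its change by 34% of the stretch of the path in which the bonds change; C5-C3 has made half of its change by 51% of that stretch; C5-N2 has made half of its change by 56% of that stretch.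

The path runs in one stage.

Now the atoms around C5 and N2 once more, with the same three bonds in view. 97% of the way along the stretch of the path in which the bonds change, the electronic energy at B3LYP-D3(BJ)/def2-SVP in the gas phase lies 1.2 kcal/mol above the minimum at the reactant end of the path; C5-N2 measures 1.47 Å (bond order 0.90), C5-C3 measures 2.08 Å (0.06), N2-N4 measures 2.70 Å (0.01).

The point at 97% of that stretch is not the path's end: its energy stands 25.6 kcal/mol above the minimum at the product end of the path.

The step as a whole comes out with a reaction energy of -24.4 kcal/mol between the minima at the two ends of the path, in electronic energy at B3LYP-D3(BJ)/def2-SVP in the gas phase.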